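Look at the drawing with me, and start with the groups on and next to the reacting atoms: `CC(=O)OC[C:3]([C-:6](C(F)(F)F)[N+:4](C)=[CH2:2])=[O:9]>>CC(=O)OC[C:3]1=[C:6](C(F)(F)F)[N:4](C)[CH2:2][O:9]1`. As drawn, from left to right, this step is a ring closure of an acyl azomethine ylide to a 4-oxazoline.

What do you see at N4? It carries the formal plus charge, a methyl group and a double bond to C2, a methylene end. And its neighbour C6? That carbon carries the formal minus charge and a trifluoromethyl group, and it is bonded to N4 on one side and to C3 on the other. C3 is the carbonyl carbon, double-bonded to O9, and its third partner is the acetoxymethyl group. Now read the chain from end to end: C2, N4, C6, C3, O9, with the methylene end at one terminus and the carbonyl oxygen at the other.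

Which atoms have to meet? C2 and O9: C2-O9 forms, and it is the one new bond of the drawing. The drawn product has a five-membered ring holding one oxygen and one nitrogen. What becomes of the old multiple bonds? N4-C2 drops to a single bond, and C3-O9 drops to a single bond. C6-C3 rises to a double bond, with the trifluoromethyl group on C6 and the acetoxymethyl group on C3. Where do the formal charges go? N4 and C6 are both drawn neutral in the product.

No structure was relaxed in a solvent model: each such model acts on the gas-phase geometries as they are; as its zero a barrier has the reactant at its lowest located minimum; the level is B3LYP-D3(BJ)/def2-SVP throughout, and the kind of energy is electronic. In a conductor-like polarizable continuum model of acetonitrile this step's barrier is 5.2 kcal/mol; in the SMD (solvation model based on density) continuum model of acetonitrile it is 4.5 kcal/mol: the change of model shifts the barrier by -0.7 kcal/mol. With 43 steps of this class counted, the shift of the barrier has -0.5 kcal/mol as its median and -0.7 kcal/mol to -0.4 kcal/mol as the span of eight in ten; this step is one of the counted; it lies at the lower edge of that span. Where a further step of this class comes in, take 0.5 kcal/mol off its barrier in the conductor-like model of acetonitrile to estimate the one in the SMD model of acetonitrile; the margin on that is 0.2 kcal/mol, the farthest that the span runs from its median; what the margin covers is the shift's spread among the counted steps, not a model's error. Carried out on this step, the rule gives 5.2 kcal/mol less 0.5 kcal/mol, that is 4.7 kcal/mol; in the SMD model of acetonitrile the calculation finds 4.5 kcal/mol, and that leaves 0.2 kcal/mol, inside the margin; with nothing taken off the gap would be 0.7 kcal/mol.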